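Start with what the drawing itself can vouch for: `C[C:3](=[CH2:7])[C:5](F)=[CH2:6].FC(F)C[CH:4]=[O:2]>>C[C:3]1=[C:5](F)[CH2:6][C@H:4](CC(F)F)[O:2][CH2:7]1`. In the first molecule C3 carries a methyl group and its neighbour C5 carries a fluorine, while C7 and C6 are bare methylene ends. In the second, C4 is an aldehyde carbon doubly bonded to O2, and it carries a chain of one methylene group and then a carbon with two fluorines. The step drawn here, read from left to right, is a hetero-Diels-Alder reaction of a diene with a heterodienophile. Two bonds form, C6-C4 and C7-O2, and the product is a six-membered ring holding O2. In that ring C5-C3 rises to a double bond, while C6-C5, C3-C7 and C4-O2 each drop to a single bond. The transition state is endo, with the reacting atoms in a ring of six.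

What can be claimed before any calculation? The forecaster reasoned that a carbon-oxygen pi bond is strong and polarised, which would make the carbonyl a poor partner. It reasoned that the methyl group and the fluorine would do little to activate the diene. The forecaster thought the diene would also pay to reach its planar s-cis form. It judged that the fluorinated chain would make C4 somewhat more electrophilic. For the whole step, the forecaster reasoned that two pi bonds would give way to two sigma bonds. It thought that losing the strong carbon-oxygen pi bond would leave the step less downhill than an all-carbon case.

Before any number can mean anything, its terms must be fixed: what follows is electronic energy at ωB97M-V/def2-TZVP on geometries from B3LYP-D3(BJ)/def2-SVP in the gas phase, with each barrier counted from the separated molecules, wherever nothing else is named. How high is the climb? The calculation places the transition state at a 23.6 kcal/mol barrier at ωB97M-V/def2-TZVP//B3LYP-D3(BJ)/def2-SVP in the gas phase, in electronic energy, above the separated molecules. The blind forecast of 28.0 kcal/mol for the barrier in electronic energy above the separated molecules at ωB97M-V/def2-TZVP//B3LYP-D3(BJ)/def2-SVP in the gas phase proved 4.4 kcal/mol too high.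

Is a bare electronic figure enough? Zero-point energy is the vibrational energy that a molecule keeps even in its lowest state. Including it brings a 25.5 kcal/mol barrier at ωB97M-V/def2-TZVP//B3LYP-D3(BJ)/def2-SVP in the gas phase, in electronic energy with zero-point energy, above the separated molecules. Enthalpy then brings a 24.7 kcal/mol barrier at ωB97M-V/def2-TZVP//B3LYP-D3(BJ)/def2-SVP in the gas phase, in enthalpy, above the separated molecules. What about free energy? There the climb comes out as a 38.9 kcal/mol barrier at ωB97M-V/def2-TZVP//B3LYP-D3(BJ)/def2-SVP in the gas phase, in free energy (harmonic, 1 atm), above the separated molecules. Does the handling of low modes matter? That treatment gives a 39.4 kcal/mol barrier at ωB97M-V/def2-TZVP//B3LYP-D3(BJ)/def2-SVP in the gas phase, in free energy (low modes after Grimme, 1 atm), above the separated molecules. The standard state is the last thing to question. Changing it gives a 37.0 kcal/mol barrier at ωB97M-V/def2-TZVP//B3LYP-D3(BJ)/def2-SVP in the gas phase, in free energy (harmonic, 1 M), above the separated molecules, and with the low modes handled as before comes a 37.5 kcal/mol barrier at ωB97M-V/def2-TZVP//B3LYP-D3(BJ)/def2-SVP in the gas phase, in free energy (low modes after Grimme, 1 M), above the separated molecules.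

Who says the count must begin with the partners apart? They also form a complex, and that zero gives a 25.9 kcal/mol barrier at ωB97M-V/def2-TZVP//B3LYP-D3(BJ)/def2-SVP in the gas phase, in electronic energy, above the complex of the two partners. The same zero, in free energy, gives a 30.5 kcal/mol barrier at ωB97M-V/def2-TZVP//B3LYP-D3(BJ)/def2-SVP in the gas phase, in free energy (harmonic, 1 atm), above the complex of the two partners.

Where does the step lead? The two sides differ by a -30.7 kcal/mol reaction energy at ωB97M-V/def2-TZVP//B3LYP-D3(BJ)/def2-SVP in the gas phase, in electronic energy, between the separate, relaxed molecules of the two sides. The blind forecast of -16.0 kcal/mol for the reaction energy in electronic energy between the separate, relaxed molecules of the two sides at ωB97M-V/def2-TZVP//B3LYP-D3(BJ)/def2-SVP in the gas phase proved 14.7 kcal/mol too high. The path shows a -24.9 kcal/mol reaction energy at ωB97M-V/def2-TZVP//B3LYP-D3(BJ)/def2-SVP in the gas phase, in electronic energy, between the minima at the two ends of the path.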